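`CC(=O)[O:6][C@:4]1(C)[N:2]=[N:3]1`

The bonds that have to be broken are C4-N2 and C4-N3, and the reaction as drawn is `CC(=O)[O:6][C@:4]1(C)[N:2]=[N:3]1>>CC(=O)[O:6][C:4]C.[N:2]#[N:3]`. As drawn, from left to right, this step is a loss of dinitrogen from a diazirine to a carbene. One molecule stands on the left of the arrow and two on the right. The diazirine `CC(=O)[O:6][C:4]1(C)[N:2]=[N:3]1` is neutral, carries no formal charges and is built on a three-membered ring of C4, N2 and N3. In that ring, N2 and N3 are joined by a double bond. Each nitrogen has two neighbours, C4 and the other nitrogen, and bears no hydrogen. C4 is the saturated ring atom, and it has four neighbours: N2, N3, the carbon of a methyl group and O6. O6 is the singly bonded oxygen of an ester group; it links C4 to an acetyl carbon, which bears a doubly bonded oxygen and a second methyl group. Two bonds break in this step, both at C4 and both in the ring, so the ring opens at its carbon and the two nitrogens leave as one unit. No bond forms as drawn between atoms that were apart. N2-N3 stays: drawn double in the ring, it is drawn triple in the dinitrogen `N#N`, which holds neither carbon nor oxygen. The carbene `C[C:4][O:6]C(C)=O` has no ring, and C4 now bears two substituents, the methyl group and O6, and no nitrogen. O6-C4 is drawn as a single bond on both sides of the arrow. Both barriers count from the reactant at its lowest located minimum, at B3LYP-D3(BJ)/def2-SVP in the gas phase, with geometries and harmonic frequencies of that level; in this class one molecule passes through the saddle point. Zero-point energy is what a molecule's vibrations keep at absolute zero; a barrier takes in its change from starting point to saddle point. The barrier goes from 34.5 kcal/mol in electronic energy to 32.1 kcal/mol with zero-point energy: by -2.4 kcal/mol. Four in five of 53 counted reactions of the class show a correction from -2.4 kcal/mol to -1.7 kcal/mol, median -2.0 kcal/mol. A margin of 0.4 kcal/mol around the electronic barrier less 2.0 kcal/mol took in at least four in five of these reactions: keep it for a further reaction. For this reaction the median correction gives 32.5 kcal/mol, the computed barrier 32.1 kcal/mol: a gap of 0.4 kcal/mol, inside the margin.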